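`CC(C)/[CH:8]=[S+:9]/[O-:3].CS[C:4](C)=[CH2:2]`

How does the barrier of this ring closure respond when the methoxy group on C4 of the alkene gives way to a methylthio group?

Let us start from the structures. The shared partner is `CC(C)/[CH:8]=[S+:9]/[O-:3]`: C8 is double-bonded to S9, S9 bears O3, and the formal charges are positive on S9 and negative on O3. The alkene partners are `CS[C:4](C)=[CH2:2]` and `CO[C:4](C)=[CH2:2]`. In each, C2 is a methylene end, and C4 carries a methyl group and the group that varies.

The methylthio reaction is drawn as `CC(C)/[CH:8]=[S+:9]/[O-:3].CS[C:4](C)=[CH2:2]>>CS[C@:4]1(C)[O:3][S:9][C@@H:8](C(C)C)[CH2:2]1`, and the methoxy reaction as `CC(C)/[CH:8]=[S+:9]/[O-:3].CO[C:4](C)=[CH2:2]>>CO[C@:4]1(C)[O:3][S:9][C@@H:8](C(C)C)[CH2:2]1`. In both, two bonds form, C8-C2 and O3-C4, and C8-S9 and C2-C4 each drop to a single bond. A five-membered ring closes through C2, C4, O3, S9 and C8. The varied group stands on C4, an atom that gains a new bond.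

Two things are open. How high is each barrier? And what differs at each transition state?

Energies come next. The setting, unless another is named: electronic energy, ωB97M-V/def2-TZVP//B3LYP-D3(BJ)/def2-SVP, the gas phase, with a barrier measured from the separated molecules. The members are compared by their endo transition states, and the exo ones are left out. Endo and exo go by the alkene's methyl group here, and not by its ether or thioether group. In the calculation, from the methoxy member to the methylthio member the barrier in electronic energy above the separated molecules at ωB97M-V/def2-TZVP//B3LYP-D3(BJ)/def2-SVP in the gas phase goes down by 3.3 kcal/mol, from 17.0 kcal/mol to 13.7 kcal/mol.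

Now the transition states. The varied group stands on C4. The bond to ask about next is O3-C4, with C8-C2 beside it. The optimised structures have C8-C2 at 2.08 Å and O3-C4 at 2.62 Å at the transition state of the methylthio member, and C8-C2 at 2.15 Å and O3-C4 at 2.61 Å at the transition state of the methoxy member.

How far has each bond come? Bond orders are Wiberg bond orders in the IAO basis, at B3LYP-D3(BJ)/def2-SVP. Set side by side, the two members are about the same in the O3-C4 distance, the share of its change in bond order that C8-C2 has made and the share of its change in bond order that O3-C4 has made, all at the transition state. The transition state is early in both members.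

Within each member, which new bond has come further? At the transition state of the methylthio member, C8-C2 is further along than O3-C4, and C8-C2 is further along than O3-C4 at the transition state of the methoxy member.

Now look at C8-C2 across the pair: C8-C2 at the transition state of the methylthio member, 2.08 Å, is shorter than that bond at the transition state of the methoxy member, 2.15 Å.

Where does the step end? The reaction energy in electronic energy between the separate, relaxed molecules of the two sides at ωB97M-V/def2-TZVP//B3LYP-D3(BJ)/def2-SVP in the gas phase for the methoxy member, -39.8 kcal/mol, and that for the methylthio member, -39.4 kcal/mol, are about the same.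

Does the C8-C2 distance at the transition state go along with the barrier in this pair?

In this pair the lower barrier in electronic energy above the separated molecules at ωB97M-V/def2-TZVP//B3LYP-D3(BJ)/def2-SVP in the gas phase goes with the shorter C8-C2 distance at the transition state.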